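The forecaster could see the two drawn structures, the list of bonds that change, and the method to be applied. It could see no energy, no distance and no bond order from the calculation. The reactant is `C=C(N)[C:4](N)([C-:1]=[NH2+:3])[CH3:8]` and the product is `C=C(N)/[C:4](N)=[C:1](\[NH2:3])[CH3:8]`. In the reactant C4 is a quaternary carbon that carries an amino group, the methyl carbon C8, an amino-substituted vinyl group and C1. C1 bears a formal negative charge and is doubly bonded to N3, which bears a formal positive charge. In the product the methyl group stands on C1, and neither atom carries a formal charge. The drawn change is therefore a shift of the methyl group between neighbouring carbons. C8-C4 breaks and C8-C1 forms. C1-C4 rises to a double bond, and C1-N3 drops to a single bond. The three atoms C1, C4 and C8 make up the ring of the transition state.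

From these structures the forecaster reasoned toward a barrier by weighing two things. It thought that a shift of an alkyl group onto a neighbouring anionic carbon should be intrinsically difficult, and it held that a methyl group would bring no stabilisation of its own to the bridge. Against this, the forecaster argued that the neutral, conjugated product should lie well below the charge-separated reactant, and it expected this pull to reduce the cost. The forecaster concluded that the barrier would be real without being prohibitive. On geometry, the forecaster pictured a methyl group bridging C4 and C1, with both partial bonds expected to exceed a normal single bond. Because the step was expected to release much energy, the forecaster inferred that the transition state would be early. It therefore expected the breaking bond to be stretched only part of the way, and it expected the forming bond to remain the longer of the two.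

The geometry of the saddle point comes first. The calculation gives C8-C4 measuring 1.54 Å at the reactant end of the path, and the product holds C8-C1 measuring 1.51 Å at the product end of the path. Between these ends, the bridge found by the calculation has C8-C1 at 1.89 Å and C8-C4 at 1.99 Å at the transition state. The motion across the saddle point carries a single imaginary frequency of 603i cm-1, and the path has a single stage.

How far the bonds have changed requires a definition: by bond order is meant the Wiberg bond order in the IAO basis, by charge the IAO charge, at B3LYP-D3(BJ)/def2-SVP. On that footing the calculation finds a bond order of 0.50 for C8-C1 at the transition state and a bond order of 0.43 for C8-C4. The two bonds that only change their order show a bond order of 1.27 for C1-N3 and a bond order of 1.26 for C1-C4. As an overall gauge of position, the two forming and breaking bonds have made 51% of their change in bond order on average.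

The energies need their convention as well: energies are given in electronic energy at ωB97M-V/def2-TZVP//B3LYP-D3(BJ)/def2-SVP in the gas phase, unless something else is named, and a barrier is counted from the minimum at the reactant end of the path. For the overall change the calculation gives a reaction energy of -29.9 kcal/mol in electronic energy between the minima at the two ends of the path at ωB97M-V/def2-TZVP//B3LYP-D3(BJ)/def2-SVP in the gas phase. The climb to the bridged structure comes out as a barrier of 39.9 kcal/mol in electronic energy above the minimum at the reactant end of the path at ωB97M-V/def2-TZVP//B3LYP-D3(BJ)/def2-SVP in the gas phase.

The guesses can now be taken one at a time. On the height of the climb, the blind forecast of 27.0 kcal/mol for the barrier in electronic energy above the minimum at the reactant end of the path at ωB97M-V/def2-TZVP//B3LYP-D3(BJ)/def2-SVP in the gas phase came out 12.9 kcal/mol too low. On the place of the saddle point along the path, the blind forecast that the transition state would be early does not hold: the saddle point is central. For the bond to the new carbon, the blind forecast of 2.22 Å for C8-C1 at the transition state came out 0.33 Å too long. For the bond to the old carbon, the forecast of 1.98 Å for C8-C4 came out 0.01 Å too short, which counts as a hit.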